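What can we say about this barrier before anything is computed for this molecule? Let us start from what stands on the board. The reactant is `C=[CH:3][N:1](N)C[CH:2]=[C:4](O)O`, an open chain. N1 carries an amino group, a vinyl group through C3, and a methylene group that leads on to C2. C2 is drawn with a double bond to C4, and C4 bears two hydroxyl groups. The product is `C=[CH:3][C:4](O)(O)[C@H:2]1C[N:1]1N`. Reading the one drawing against the other, we see that C3 has left the nitrogen and now sits on C4. In labels: N1-C3 breaks, and C4-C3 forms. N1-C2 forms as well, so a three-membered ring of N1, C2 and the methylene carbon closes in the product. C4-C2 drops to a single bond. The four labelled atoms N1, C3, C4 and C2 make up a ring of four atoms at the transition state.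

We have a set of relatives to lean on, and we say plainly what that set is.

The members of the class share this much: C4-C3 and N1-C2 form, N1-C3 breaks, and C4-C2 changes its bond order, from one reactant molecule, in the RGD1 data set, computed anew at B3LYP-D3(BJ)/def2-SVP. Nothing else is shared by rule. The numbers of the class are counted over the 32 reactions of this class from the RGD1 data set that we have computed anew, each with a path of our own that joins its two ends.

Before we write an energy on the board, the convention: the level is ωB97M-V/def2-TZVP//B3LYP-D3(BJ)/def2-SVP in the gas phase and the energies are given in electronic energy, unless something else is named; a barrier is counted from the minimum at the reactant end of the path.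

How close does such a card come when it is asked about its own members? Tested that way, it shows a mean absolute error of 11.9 kcal/mol for the card's own estimate of the barrier in electronic energy (the median of the other members), each member left out in turn. We keep that number beside whatever follows.

Now the anchor itself. The card has a median barrier of the class of 79.4 kcal/mol in electronic energy above the minimum at the reactant end of the path. Toward the upper end of the spread it has a 90th-percentile barrier of the class of 103.4 kcal/mol. The median is a median and not this reaction's barrier; it is where we start.

What does the card then say for our molecule, and how did that turn out? Here the class card's estimate of 79.5 kcal/mol for the barrier in electronic energy above the minimum at the reactant end of the path at ωB97M-V/def2-TZVP//B3LYP-D3(BJ)/def2-SVP in the gas phase, made without this reaction, came out 3.9 kcal/mol too high.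

For our own reaction the path search yields a barrier of 75.6 kcal/mol in electronic energy above the minimum at the reactant end of the path at ωB97M-V/def2-TZVP//B3LYP-D3(BJ)/def2-SVP in the gas phase. Across the step as a whole we find a reaction energy of 12.8 kcal/mol in electronic energy between the minima at the two ends of the path at ωB97M-V/def2-TZVP//B3LYP-D3(BJ)/def2-SVP in the gas phase.

Now the lengths, and the same game with them. Where does the breaking bond stand among the relatives? The card has a median N1-C3 length of 1.64 Å at the transition states of the class, framed by a 10th-percentile N1-C3 length of 1.54 Å and a 90th-percentile N1-C3 length of 2.14 Å. For the carbon-carbon bond it has a 10th-percentile C4-C3 length of 1.51 Å.

How do the card's estimates for the three bonds compare with our own saddle point? For the breaking bond, the class card's estimate of 1.66 Å for N1-C3 at the transition state, made without this reaction, came out 0.11 Å too long. For the ring-closing bond, the class card's estimate of 1.90 Å for N1-C2 at the transition state, made without this reaction, came out 0.13 Å too long. For the bond that takes up the vinyl group, the class card's estimate of 1.62 Å for C4-C3 at the transition state, made without this reaction, came out 0.03 Å too short. The optimised saddle point of our molecule has C4-C3 at 1.65 Å and N1-C2 at 1.77 Å and N1-C3 at 1.55 Å at the transition state.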